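Which bonds do you have to make and break, label by label, in this step: `C[C:2](=[O:8])[C:3](c1ncco1)=[C:6]=[O:5].CS(=O)(=O)/[N:1]=[CH:7]/C>>CS(=O)(=O)[N:1]1[C:6](=[O:5])[C:3](c2ncco2)=[C:2](C)[O:8][C@H:7]1C`?

The step drawn here, read from left to right, is a [4+2] cycloaddition of an alpha-oxoketene with an imine to a 2,3-dihydro-1,3-oxazin-4-one.

Start with the two molecules on the left. In the alpha-oxoketene, C6 is the central carbon of the ketene unit, doubly bonded to both C3 and O5. What does C3 carry? It has an acetyl group, whose carbonyl is C2 and O8, and an oxazole ring, attached through the ring carbon that lies between the ring oxygen and the ring nitrogen. The second molecule is the imine, with its double bond between N1 and C7. What sits on those two atoms? You find a methanesulfonyl group on N1, and a methyl group and one hydrogen on C7.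

On the right there is one molecule, with a six-membered ring that holds one oxygen and one nitrogen.

Now the bonds. Two bonds form: O8-C7 joins the acetyl oxygen to the imine carbon, and C6-N1 joins the central ketene carbon to the imine nitrogen. Does any bond break outright? None does, as drawn. C7-N1 drops to a single bond. O8-C2 drops to a single bond as well, and so does C3-C6, while C2-C3 rises to a double bond.

What has become of the reacting atoms? N1 is now an amide nitrogen bearing the sulfonyl group, with C6 as its carbonyl carbon. C7 is a stereocentre, drawn with one configuration.

Each reaction energy is the difference between the separate, relaxed molecules of the two sides: what the product side has, less what the reactant side has; the class is one in which two molecules become one; the geometries, the harmonic frequencies and the energies all come from one level, B3LYP-D3(BJ)/def2-SVP in the gas phase; free energies are for ideal gases at 298.15 K, each species at 1 atm.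

The correction of this step is +19.8 kcal/mol: its reaction energy is -39.7 kcal/mol in electronic energy and -19.9 kcal/mol in free energy.

The entropy term alone comes to +16.0 kcal/mol: the product is one molecule where two moved and turned freely, and that motion is now vibration; the remaining +3.8 kcal/mol of the correction comes from zero-point energy and thermal enthalpy.

Over all 22,021 computed steps in which two molecules become one, whatever their class, none larger than 28 non-hydrogen atoms, the middle one of the corrections is +18.1 kcal/mol; four in five stay between +16.1 kcal/mol and +19.7 kcal/mol; so a step of no known class is estimated by its electronic reaction energy plus 18.1 kcal/mol, with 2.0 kcal/mol as the margin. That margin comes from the classes counted, most of them cycloadditions, and does not hold for every class: many steps that join two molecules add only about 15 kcal/mol.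

The 40 steps counted for this class have their median correction at +20.2 kcal/mol, and four in five of the corrections lie between +19.5 kcal/mol and +21.1 kcal/mol; this step lies inside that range.

With the class known, add 20.2 kcal/mol to a further step's electronic reaction energy to get the one in free energy, with a margin of 0.9 kcal/mol, that range's farthest reach from its median; it is the correction's spread that the margin measures: how accurate the reaction energy is at this level is another matter.

On this step, by the count of molecules alone, -39.7 kcal/mol plus 18.1 kcal/mol gives -21.6 kcal/mol, 1.7 kcal/mol from the computed -19.9 kcal/mol: inside the count's margin of 2.0 kcal/mol.

Worked with the class's median, -39.7 kcal/mol plus 20.2 kcal/mol comes to -19.5 kcal/mol, 0.4 kcal/mol from the computed -19.9 kcal/mol, inside the class's margin of 0.9 kcal/mol; the nearer estimate is the class's.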